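`[cH:2]1[cH:10][cH:11][n:9][n:8][cH:7]1.O=C(C(F)(F)F)[CH:5]=[CH2:4]>>O=C(C(F)(F)F)[C@H:5]1[C@H:7]2[CH:2]=[CH:10][C@H:11]([N:9]=[N:8]2)[CH2:4]1`

`[cH:2]1[cH:10][cH:11][n:9][n:8][cH:7]1.CN(C)C(=O)[CH:5]=[CH2:4]>>CN(C)C(=O)[C@@H:5]1[C@@H:7]2[CH:2]=[CH:10][C@@H:11]([N:9]=[N:8]2)[CH2:4]1`

One class holds both reactions shown: taken from left to right as drawn, either one is a Diels-Alder reaction of an azine with an alkene or allene.

The same six-membered ring of four carbons and two adjacent nitrogens stands on the left-hand side of both reactions. Beside it stands an alkene with its double bond between the terminal carbon C4 and the substituted carbon C5. The right-hand side of each reaction is one bicyclic molecule, in which three bridges of two atoms each join C7 and C11. Two bonds are new in both reactions: C11-C4 and C7-C5. They tie the two alkene carbons to the ring carbons C11 and C7, which flank the two nitrogens. No pair of bonded atoms comes apart. C4-C5 drops to a single bond. In the former ring, N9-N8 and C2-C10 each rise to a double bond, while C11-N9, N8-C7, C10-C11 and C2-C7 each drop to a single bond. The one group that is changed stands on C5, an atom whose bonds change, on both sides of each reaction. Its carbonyl carbon, bonded to C5, carries a trifluoromethyl group in the trifluoroacetyl member and a dimethylamino group in the dimethylcarbamoyl member.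

Either member's reaction energy is a difference between the separate, relaxed molecules of the two sides: right-hand side less left-hand side; reaction energies are ranked with their signs, the more negative being the lower, and not ranked at 1.0 kcal/mol or less apart; structures are not part of the comparison: reactants and products are the gas-phase ones in both media; neither the kind of energy nor the level changes: each number is an electronic reaction energy at B3LYP-D3(BJ)/def2-SVP. In the gas phase the trifluoroacetyl member shows a reaction energy of -8.7 kcal/mol, the dimethylcarbamoyl member one of -9.7 kcal/mol; the two differ by 1.0 kcal/mol: too close to call. The trifluoroacetyl member has a reaction energy of -4.7 kcal/mol in a conductor-like polarizable continuum model of acetonitrile, the dimethylcarbamoyl member one of -6.1 kcal/mol; the two differ by 1.4 kcal/mol, with the dimethylcarbamoyl member the lower. On paper, the dimethylcarbamoyl member's reaction forwards and the trifluoroacetyl member's backwards add up to an exchange, whose energy is the dimethylcarbamoyl member's reaction energy less the trifluoroacetyl member's. The trifluoroacetyl member's reaction energy shifts by +4.0 kcal/mol between the gas phase and the conductor-like model of acetonitrile; the dimethylcarbamoyl member's shifts by +3.6 kcal/mol; that takes the difference from -1.0 kcal/mol to -1.4 kcal/mol: a change of 0.4 kcal/mol. For this class the count runs over 319 pairs, which draw on 277 reactions: one reaction energy shifts by 1.5 kcal/mol and a pair's difference by 0.7 kcal/mol (median sizes); in eight pairs out of ten the difference changes by 1.3 kcal/mol at most; a lower member is named in the gas phase in 233 pairs; in the conductor-like model of acetonitrile that member stays lower in 207, gives way in none, and the call is too close in 26; this pair is one of the pairs counted for the class. On a further pair from this class, no correction is applied: the difference in the gas phase is taken over in the conductor-like model of acetonitrile, and eight times out of ten that misses by 1.3 kcal/mol or less; of the 233 ranked pairs the ranking survives in 207; single reaction energies are shifted at least twice as much, 1.5 kcal/mol against 0.7 kcal/mol in the median; the 1.3 kcal/mol reflects how the differences scatter, not how accurate the continuum model is. The rule, applied to this pair, misses by 0.4 kcal/mol, within the 1.3 kcal/mol allowed; the call is too close in the gas phase; in the conductor-like model of acetonitrile the lower reaction energy belongs to the dimethylcarbamoyl member.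

How often such an estimate holds was counted on some computed cases of the class; for further cases it may hold less often.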